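Which bonds have to be made and broken in `C/[CH:9]=[CH:8]/[CH-:4][N+:7](c1ccncc1)=[CH2:5]>>C[C@@H:9]1[CH2:5][N:7](c2ccncc2)[CH:4]=[CH:8]1`?

The one bond to be made is C5-C9, and the drawing shows no atom leaving its partner.

The step drawn here, read from left to right, is a 1,5-electrocyclisation of a C-vinyl azomethine ylide.

Take the reactant. It is an open chain with two formal charges: C4, which carries one hydrogen, bears a formal minus charge, and N7 bears a formal plus charge. N7 is double-bonded to C5, a methylene end with two hydrogens, and singly bonded to C4. C4 is joined to C8, which is double-bonded to C9. C9 carries one hydrogen and a methyl group, and the methyl group and C4 stand trans across that double bond. The third substituent on N7 is a pyridine ring, attached through the carbon para to the ring nitrogen.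

The product is neutral, with no formal charges, and its five-membered ring consists of C9, C5, N7, C4 and C8. In this ring C4-C8 rises to a double bond, C8-C9 drops to a single bond, and N7-C5 drops to a single bond. C9 is a stereocentre here, bonded to hydrogen, the methyl group, C5 and C8.

A reaction energy is the difference between the reactant and the product, each at its lowest located minimum; both levels are run on one set of geometries, from B3LYP-D3(BJ)/def2-SVP; the comparison is of electronic energies in the gas phase.

The reaction energy of this step is -45.3 kcal/mol at B3LYP-D3(BJ)/def2-SVP, -42.8 kcal/mol at B3LYP-D3(BJ)/def2-TZVP: a shift of +2.5 kcal/mol.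

Over 169 counted steps of this class, the shift has a median of +2.8 kcal/mol, eight of ten from +2.3 kcal/mol to +3.8 kcal/mol; among those counted, this step lies inside that span.

With a further step of this class in hand, add 2.8 kcal/mol to the value at B3LYP-D3(BJ)/def2-SVP, and the result estimates that step's reaction energy at B3LYP-D3(BJ)/def2-TZVP; 1.0 kcal/mol is the margin (how far that span reaches from its median); that margin is on the change of level alone.

Applied to this step, the rule turns -45.3 kcal/mol into -42.5 kcal/mol (plus 2.8 kcal/mol); the calculation at B3LYP-D3(BJ)/def2-TZVP has -42.8 kcal/mol; the difference, 0.3 kcal/mol, is inside the margin; the rule aside, 2.5 kcal/mol separates the value at B3LYP-D3(BJ)/def2-SVP from the value at B3LYP-D3(BJ)/def2-TZVP.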